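Look at what sits on the triple bond of the alkyne `FC(F)(F)OC[C:2]#[CH:3]`: C3 is its end and carries one hydrogen, and C2 carries a methylene group bound to the oxygen of a trifluoromethoxy group. Its partner is boron trichloride `Cl[B:4](Cl)[Cl:8]`, where B4 holds three chlorine atoms, Cl8 among them. What stands on the other side? One molecule, the alkenyl dichloroborane `FC(F)(F)OC/[C:2](=[CH:3]/[Cl:8])[B:4](Cl)Cl`. As drawn, from left to right, this step is a haloboration of an alkyne, boron and the halogen adding to one side over four centres.

Count the molecules: you have two on the left and one on the right. Which bonds are new on the product side? C2-B4 forms, and C3-Cl8 forms. Which bond is gone? B4-Cl8 breaks. Where does that leave Cl8? It stands on C3, the end carbon of the chain, and boron stands on the inner carbon, C2. The triple bond between C2 and C3 is drawn as a double bond on the product side. What does each of these carbons hold on the right? C2 holds B4 and the methylene group, and C3 holds Cl8 and its hydrogen. B4 holds C2 and two chlorine atoms. As drawn, Cl8 and B4 stand cis on the double bond, and Cl8 stands trans to the methylene group.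

Geometries, harmonic frequencies and energies are all computed at B3LYP-D3(BJ)/def2-SVP in the gas phase; the two reaction energies told here are taken between the separate, relaxed molecules of the two sides, as the product side's energy less the reactant side's; the class is one in which two molecules become one; each species counts as an ideal gas at 1 atm, 298.15 K. This step's reaction energy: -23.1 kcal/mol in electronic energy, -9.0 kcal/mol in free energy; the correction is +14.1 kcal/mol. Two molecules end as one, so free motion has turned into vibration: the entropy term alone comes to +11.6 kcal/mol; beside the entropy term stands +2.5 kcal/mol of zero-point energy and thermal enthalpy. Taking every class together, over 22,021 computed steps in which two molecules become one, none larger than 28 non-hydrogen atoms, the middle one of the corrections is +18.1 kcal/mol; four in five stay between +16.1 kcal/mol and +19.7 kcal/mol; where no class is known, add 18.1 kcal/mol to the electronic reaction energy and keep a margin of 2.0 kcal/mol. The margin is too narrow for some kinds of joining, though, whose correction is only about 15 kcal/mol. Counting this class alone, 62 steps give a median correction of +13.7 kcal/mol, four in five between +12.6 kcal/mol and +14.6 kcal/mol; the step told here stands inside that range. The finer rule puts the reaction energy in free energy of a further step of the class at its electronic reaction energy plus 13.7 kcal/mol, margin 1.1 kcal/mol, that range's farthest reach from its median; it is the correction's spread that the margin measures: how accurate the reaction energy is at this level is another matter. Here the rule by the count of molecules yields -5.0 kcal/mol and the calculation -9.0 kcal/mol: a gap of 4.0 kcal/mol, outside that rule's margin of 2.0 kcal/mol. Worked with the class's median, -23.1 kcal/mol plus 13.7 kcal/mol comes to -9.4 kcal/mol, 0.4 kcal/mol from the computed -9.0 kcal/mol, inside the class's margin of 1.1 kcal/mol; of the two the class's rule lands nearer.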